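`Cl[c:6]1o[cH:5][cH:4][cH:7]1.C=CC(=O)[CH:3]=[CH2:1]`

Two carbon-carbon bonds have to be made: C6-C1 forms and C5-C3 forms. They join the chlorinated furan `Cl[c:6]1o[cH:5][cH:4][cH:7]1` to one vinyl end of the divinyl ketone `C=CC(=O)[CH:3]=[CH2:1]`. C6 carries the chlorine and is bonded to the ring oxygen; C5 is the other carbon next to that oxygen. C1 is the terminal methylene of the reacting vinyl group, and C3 bears the carbonyl group. Within the furan, C6-C7 drops to a single bond and C4-C5 drops to a single bond, while C7-C4 rises to a double bond. In the ketone, C1-C3 drops to a single bond. The second vinyl group and the carbonyl group are drawn unchanged on both sides. The result is the oxygen-bridged bicycle `C=CC(=O)[C@@H:3]1[C@@H:5]2O[C@@:6](Cl)([CH:7]=[CH:4]2)[CH2:1]1`. At the transition state the reacting atoms form a ring of six atoms, in the exo arrangement with the enone s-cis. How high does this saddle point lie, and does that height depend on the method used to evaluate it? An energy is meaningful only with its convention attached. For everything below, the level is ωB97M-V/def2-TZVP//B3LYP-D3(BJ)/def2-SVP in the gas phase and the energies are given in electronic energy, unless something else is named; a barrier is counted from the separated molecules. Under this convention the computed answer for the cycloaddition is a 17.3 kcal/mol barrier in electronic energy above the separated molecules at ωB97M-V/def2-TZVP//B3LYP-D3(BJ)/def2-SVP in the gas phase. The same saddle point can be quoted with other values when the energy is re-evaluated on unchanged structures: with the saddle point and the minima on both sides kept as optimised at B3LYP-D3(BJ)/def2-SVP, the barrier in electronic energy above the separated molecules in the gas phase comes to 13.5 kcal/mol at B3LYP-D3(BJ)/def2-SVP, 17.4 kcal/mol at M06-2X/def2-TZVP, 17.4 kcal/mol at ωB97X-D/6-311+G(d,p) and 17.3 kcal/mol at ωB97M-V/def2-TZVP. Each single-point method can also be set against the method that produced the geometry. For one of them, in electronic energy in the gas phase, the change from B3LYP-D3(BJ)/def2-SVP to M06-2X/def2-TZVP//B3LYP-D3(BJ)/def2-SVP raises the barrier, counted from the separated molecules, by 3.9 kcal/mol. For another, in electronic energy in the gas phase, the change from B3LYP-D3(BJ)/def2-SVP to ωB97X-D/6-311+G(d,p)//B3LYP-D3(BJ)/def2-SVP raises the barrier, counted from the separated molecules, by 3.9 kcal/mol.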